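How close can somebody get to this step by looking at the structures alone?

Let us begin with what the forecaster could see, and what not. Here is the step as drawn: `C[Si:3](C)(C)[C@H:9]1[CH:5]=[CH:7][CH:8]=[C:2]1C(=O)C(F)(F)F>>C[Si:3](C)(C)[C@@H:5]1[CH:9]=[C:2](C(=O)C(F)(F)F)[CH:8]=[CH:7]1`. The forecaster saw these structures, the bonds that change, the level and the medium. It saw no number from the calculation.

Read the drawing first. Si3 carries three methyl groups and is bonded to C9, a ring carbon that also bears a hydrogen. The five-membered ring runs through C9, C5, C7, C8 and C2, and the trifluoroacetyl group stands on C2. C5 and C2 are the two ring neighbours of C9. Si3-C9 breaks and Si3-C5 forms. In the same step, C9-C2 and C7-C8 rise to double bonds, while C5-C7 and C8-C2 drop to single bonds.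

The step drawn here, read from left to right, is a [1,5]-sigmatropic shift of a silyl group around a cyclopentadiene ring.

From these structures the forecaster pictured Si3 partly bonded to both C9 and C5 at the transition state. It reasoned that long, polarizable silicon-carbon bonds would let the group bridge two carbons. The forecaster expected the ring carbons to take on partly anionic character and the silicon some cationic character. The forecaster reasoned that the trifluoroacetyl group on C2 would stabilize that negative charge. That should lower the barrier somewhat, and the forecaster concluded that the barrier would be low. It reasoned that reactant and product were closely related. It also expected the migrating group to stand roughly equidistant from C9 and C5. A nearly symmetric transition state should arise, with the forming and the breaking bond both stretched beyond a normal silicon-carbon single bond. The forecaster concluded that the transition state would be central.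

Now to the path itself. The path runs in one stage, and along the path Si3-C9 and Si3-C5 change together.

Next comes the height of the climb. The level is ωB97M-V/def2-TZVP//B3LYP-D3(BJ)/def2-SVP in the gas phase and the energies are given in electronic energy, unless something else is named; a barrier is counted from the reactant at its lowest located minimum. The calculation arrives at a barrier of 12.1 kcal/mol in electronic energy above the reactant at its lowest located minimum at ωB97M-V/def2-TZVP//B3LYP-D3(BJ)/def2-SVP in the gas phase. The blind forecast of 12.0 kcal/mol for the barrier in electronic energy above the reactant at its lowest located minimum at ωB97M-V/def2-TZVP//B3LYP-D3(BJ)/def2-SVP in the gas phase was 0.1 kcal/mol too low, which counts as a hit.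

Then the silicon and its two carbons. For the bond that breaks, the optimised structures have Si3-C9 measuring 1.98 Å at the reactant end of the path and Si3-C9 measuring 2.22 Å at the transition state. The forecast of 2.20 Å for Si3-C9 was 0.02 Å too short, which counts as a hit. For the bond that forms, the path has Si3-C5 measuring 1.96 Å at the product end of the path and Si3-C5 measuring 2.27 Å at the transition state. The forecast of 2.25 Å for Si3-C5 was 0.02 Å too short, which counts as a hit.

That leaves the look of the transition state, and for this we turn to bond orders. The charges are IAO charges and the bond orders are of Wiberg's kind, in the IAO basis, at B3LYP-D3(BJ)/def2-SVP. The saddle point has Si3-C9 with a bond order of 0.38 at the transition state and Si3-C5 with a bond order of 0.33. Among the ring bonds, the calculation has C9-C2 with a bond order of 1.26 and C7-C8 with a bond order of 1.49. Beside them stand C5-C7 with a bond order of 1.33 and C8-C2 with a bond order of 1.34. Si3-C9 has covered 51% of the way to its product bond order, and Si3-C5 has covered 44% of the way to its product bond order. On average the two forming and breaking bonds stand at 47% of their change in bond order, with a synchronicity of 0.93 at the transition state. The blind forecast that the transition state would be central holds: the transition state is central.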